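`C[C:9](C(C#N)C#N)([CH3:1])[N+:3](C)(C)[O-:5]`

Reading the drawing, for my later self: C9 is a carbon with no hydrogen on it, carrying two methyl groups, a dicyanomethyl group and the positively charged N3, and the negatively charged O5 sits on N3, which also has two methyl groups of its own. The whole step as drawn: `C[C:9](C(C#N)C#N)([CH3:1])[N+:3](C)(C)[O-:5]>>C[C:9](C(C#N)C#N)=[CH2:1].C[N:3](C)[OH:5]`. The step drawn here, read from left to right, is a Cope elimination. The left side is one molecule, an amine oxide, with its two opposite formal charges on the neighbouring atoms N3 and O5. C1 is one of the two methyl carbons on C9, and H1 is one of the three hydrogens on C1. The one new single bond is H1-O5: H1-O5 forms. Two bonds are lost: H1-C1 breaks, and C9-N3 breaks. C1-C9 rises to a double bond, and C1 becomes a methylene end. The right side is two molecules, `[CH2:1]=[C:9](C)C(C#N)C#N`, an alkene, and `C[N:3](C)[OH:5]`, a hydroxylamine, and neither carries a formal charge. Counting bonds at the reacting atoms: N3 has four bonds on the left and three on the right, O5 has one on the left and two on the right, and C9 has four neighbours on the left and three on the right.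
Throughout this class one molecule becomes two; the level is B3LYP-D3(BJ)/def2-SVP in the gas phase, for geometries and harmonic frequencies too; a reaction energy here is the product side's energy less the reactant side's, taken between the separate, relaxed molecules of the two sides; each species counts as an ideal gas at 1 atm, 298.15 K; what is called the entropy term is minus the temperature times the change of entropy: plus where entropy is lost, minus where it is gained. This step has an electronic reaction energy of 8.4 kcal/mol; in free energy it stands at -9.3 kcal/mol: a correction of -17.7 kcal/mol. The entropy term alone comes to -15.5 kcal/mol: two molecules move and turn freely where one did, and what was vibration is now free motion; the remaining -2.2 kcal/mol of the correction comes from zero-point energy and thermal enthalpy. Over all 8,900 computed steps in which one molecule becomes two, whatever their class, none larger than 27 non-hydrogen atoms, -15.2 kcal/mol is the median correction, and from -17.1 kcal/mol to -13.4 kcal/mol lie four in five; for a similar step of a class not counted here the rule by the count of molecules says: take 15.2 kcal/mol off its electronic reaction energy; margin 1.9 kcal/mol. The margin is too narrow for some kinds of splitting, though, which take off about 18 kcal/mol. Taken by itself, this class has 86 counted steps with a median correction of -17.2 kcal/mol, and -18.5 kcal/mol to -16.3 kcal/mol holds four in five; this step's own correction lies inside that range. The class's rule gives a further step's reaction energy in free energy as its electronic reaction energy less 17.2 kcal/mol, and its margin is 1.3 kcal/mol (how far that range reaches from its median: at least four in five of the counted steps stay within that margin); it is the correction's spread that the margin measures: how accurate the reaction energy is at this level is another matter. Here the rule by the count of molecules yields -6.8 kcal/mol and the calculation -9.3 kcal/mol: a gap of 2.5 kcal/mol, outside that rule's margin of 1.9 kcal/mol. With the class's median instead, 8.4 kcal/mol less 17.2 kcal/mol makes -8.8 kcal/mol, 0.5 kcal/mol away from the computed -9.3 kcal/mol, inside the class's margin of 1.3 kcal/mol; here the class's rule comes nearer.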